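`COC(=O)c1ccc(-[n:2]2[n:4][n:8][c:9](C)[n:3]2)cc1`

Which bonds have to be made and broken? Look for C9-N8 and N2-N4 in this reaction: `COC(=O)c1ccc(-[n:2]2[n:4][n:8][c:9](C)[n:3]2)cc1>>COC(=O)c1ccc([N-:2][N+:3]#[C:9]C)cc1.[N:4]#[N:8]`. As drawn, from left to right, this step is a loss of dinitrogen from a 2-substituted tetrazole to a nitrile imine. What is the reactant? It is a five-membered ring of four nitrogens and one carbon, and you walk it as N2, N4, N8, C9, N3 and back to N2. What sits on that ring? N2 carries a benzene ring, and at the position para to N2 that benzene ring bears a methyl ester group. C9 carries a methyl group. N3, N4 and N8 carry no substituent. Now read the change: C9-N8 breaks and N2-N4 breaks, which cuts the ring at two places. N4 and N8 leave as a pair. What do they become? They become the second product, dinitrogen, with N4-N8 drawn as a triple bond. And the other product? It is an open chain of N2, N3 and C9, with the methyl group at its end. N2 now has two neighbours, the benzene ring and N3, and it bears a formal negative charge. N3 bears a formal positive charge and is drawn with a triple bond to C9. Does any new bond form between atoms that were apart? None does. Barriers are heights above the reactant at its lowest located minimum; one level serves throughout, B3LYP-D3(BJ)/def2-SVP, and the energies are electronic; no structure was relaxed in a solvent model: each such model acts on the gas-phase geometries as they are. In the gas phase this step's barrier is 37.8 kcal/mol; in a conductor-like polarizable continuum model of acetonitrile it is 38.2 kcal/mol, and the shift is +0.4 kcal/mol. Looking at all 274 counted steps of this class, the shifts centre on a median of +3.0 kcal/mol, with eight of ten inside +1.0 kcal/mol to +3.6 kcal/mol; this step is one of the counted; it lies below that span. With a further step of the class in view, add 3.0 kcal/mol to its barrier in the gas phase to estimate the one in the conductor-like model of acetonitrile, in most cases within 2.0 kcal/mol (so far does the span reach from its median); the margin speaks of the shift alone and leaves open whether the continuum model is right; the margin of this class is larger than half of its median shift (2.0 kcal/mol against 3.0 kcal/mol): in eight of ten counted steps the barrier shifts the same way, by +1.0 kcal/mol at one end and +3.6 kcal/mol at the other. This step's barrier by the rule is 37.8 kcal/mol plus 3.0 kcal/mol, which is 40.8 kcal/mol, and the calculation in the conductor-like model of acetonitrile has 38.2 kcal/mol, and that leaves 2.6 kcal/mol, outside the margin; the barrier in the gas phase, left as it is, lies 0.4 kcal/mol from the value computed in the conductor-like model of acetonitrile: nearer than the rule's estimate.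

How often such an estimate holds was counted on some computed cases of the class; for further cases it may hold less often.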